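I start with what is drawn. One partner is the imine `[H]/[N:7]=[CH:5]\C`. Its carbon C5 carries a methyl group and a hydrogen. Its nitrogen N7 carries only a hydrogen. The other partner is the amino alcohol `N[CH2:2][CH2:8][OH:6]`. Here C8 bears the hydroxyl group made of O6 and H6. Its neighbour C2 bears the amino group. The products are `[O:6]=[CH2:8]` and `C[CH:5]([NH2:7])[CH2:2]N`.

Now the bonds. H6 has to go from oxygen to nitrogen: O6-H6 breaks and H6-N7 forms. The carbon chain is cut: C8-C2 breaks. The aminomethyl carbon is handed over: C2-C5 forms. C8-O6 rises to a double bond. C5-N7 drops to a single bond. I count the reacting atoms round the loop: O6, H6, N7, C5, C2, C8. That is a ring of six atoms at the transition state.

What would one expect from the structures alone? The forecaster pictured the oxygen turning alkoxide-like as it gives up its hydrogen, and it reasoned that this would push the aminomethyl unit out as a carbanion-like piece. The forecaster argued that an amino group should give no support to negative charge on the carbon next to it. It thought the methyl group would make the imine carbon a somewhat poorer target. The forecaster judged the nitrogen a reluctant acceptor for the hydrogen, which is probably mistaken, since an imine nitrogen has a basic, available lone pair. With a carbon-carbon bond to cut and charge separation unsupported, the climb was expected to be costly. On the sequence, the forecaster reasoned that the stretch of the bond from oxygen to hydrogen should come ahead of the new bond to nitrogen, since that stretch would build the alkoxide character. The forecaster expected a late transition state, since much carbon-carbon cleavage would be needed. It also expected a single stage with no intermediate.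

Now I walk the path. Two conventions before any number. On energies: what follows is electronic energy at B3LYP-D3(BJ)/def2-SVP in the gas phase wherever nothing else is named, with each barrier counted from the complex of the two partners. On bonding: by bond order is meant the Wiberg bond order in the IAO basis, by charge the IAO charge.

I look at the start of the stretch and ask where H6 stands between its two neighbours. In the calculation, 2% into the stretch of the path in which the bonds change, the electronic energy at B3LYP-D3(BJ)/def2-SVP in the gas phase stands at 14.9 kcal/mol above the complex of the two partners; C2-C5 is 2.71 Å long (bond order 0.01), H6-N7 is 1.63 Å long (0.17), C8-C2 is 1.62 Å long (0.96), O6-H6 is 0.99 Å long (0.71).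

Next I go to the top of the climb and look at the same four bonds, the two carbon-carbon contacts above all. There, 49% into that stretch the energy stands at 61.2 kcal/mol; C2-C5 is 2.38 Å long (bond order 0.33), H6-N7 is 1.05 Å long (0.75), C8-C2 is 2.19 Å long (0.42), O6-H6 is 1.61 Å long (0.14).

Where is the saddle point itself? The calculation finds that the transition state comes at 48% of the stretch of the path in which the bonds change. Regarding its position, the blind forecast that the transition state would be late holds: judged by how far the bond changes have come, the transition state is late.

How high is it? The path's own level yields a barrier in electronic energy above the complex of the two partners at B3LYP-D3(BJ)/def2-SVP in the gas phase that comes to 61.3 kcal/mol. A single-point energy on the same geometry returns a barrier in electronic energy above the complex of the two partners at ωB97M-V/def2-TZVP//B3LYP-D3(BJ)/def2-SVP in the gas phase that comes to 68.3 kcal/mol. As to the height, the blind forecast of 42.0 kcal/mol for the barrier in electronic energy above the complex of the two partners at B3LYP-D3(BJ)/def2-SVP in the gas phase came out 19.3 kcal/mol too low.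

Do the bonds change one by one? The computed bond orders say that along the path O6-H6 changes before C2-C5. Likewise, along the path H6-N7 changes before C2-C5. For the two bonds to H6, the blind forecast that O6-H6 would change before H6-N7 along the path stays open: the calculation does not settle it.

That leaves the shape of the path. The forecast that the path would run in one stage holds: the path has a single stage.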